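In `COC(=O)c1ccc([C@H:4](C)[c:5]2[n:3][o:8][c:9](=O)[o:7]2)cc1>>COC(=O)c1ccc([C@H:4](C)[N:3]=[C:5]=[O:7])cc1.O=[C:9]=[O:8]`, the left side holds one molecule and the right side two. On the left, C4 is a stereocentre that bears a methyl group, a hydrogen and a benzene ring with a methyl ester group para to it, and its fourth bond runs to C5, a ring carbon. That ring has five members: two carbons, one nitrogen and two oxygens. Round the ring the order is C5, N3, O8, C9, O7, and C9 also carries an exocyclic carbonyl oxygen that bears no label. As drawn, from left to right, this step is a loss of carbon dioxide from a dioxazolone to an isocyanate (the Lossen type). The right side holds `COC(=O)c1ccc([C@H:4](C)[N:3]=[C:5]=[O:7])cc1` and `O=[C:9]=[O:8]`. In the isocyanate, the chain N3, C5, O7 hangs on C4, with C5 between the nitrogen and the oxygen. The carbon dioxide is built from C9, O8 and the exocyclic carbonyl oxygen of the ring. Three bonds break: C4-C5, N3-O8 and C9-O7. One bond forms: C4-N3, which joins the stereocentre to a nitrogen that stands two bonds away from it on the left. N3 takes the position at C4 that C5 holds on the left, with the same handedness in the drawing. C5-O7 rises to a double bond, and O8-C9 rises to a double bond. The two ring oxygens part company: O7 ends on C5 in the isocyanate, and O8 ends on C9 in the carbon dioxide. The level is B3LYP-D3(BJ)/def2-SVP in the gas phase, for geometries and harmonic frequencies too; in this class one molecule becomes two; each reaction energy is the difference between the separate, relaxed molecules of the two sides: what the product side has, less what the reactant side has; each species counts as an ideal gas at 1 atm, 298.15 K. A correction of -14.4 kcal/mol leads from this step's reaction energy of -40.0 kcal/mol in electronic energy to -54.4 kcal/mol in free energy. One molecule ends as two, so vibration has turned into free motion: the entropy term alone comes to -13.0 kcal/mol; beside the entropy term stands -1.4 kcal/mol of zero-point energy and thermal enthalpy. Over 8,144 computed steps of every class in which one molecule becomes two (up to 24 non-hydrogen atoms), the middle one of the corrections is -15.1 kcal/mol; four in five stay between -17.1 kcal/mol and -13.3 kcal/mol; for a similar step of a class not counted here: take 15.1 kcal/mol off its electronic reaction energy; margin 2.0 kcal/mol. That margin comes from the steps counted, most of which lose a small molecule, and does not hold for every class: many steps that split a molecule take off about 18 kcal/mol. Counting this class alone, 256 steps give a median correction of -14.1 kcal/mol, four in five between -14.6 kcal/mol and -13.7 kcal/mol; the step told here stands inside that range. The class's rule gives a further step's reaction energy in free energy as its electronic reaction energy less 14.1 kcal/mol, give or take 0.5 kcal/mol, that range's farthest reach from its median; the two margins come from how far the corrections scatter; the error of the level itself is in neither. For this step the count of molecules alone leads to -55.1 kcal/mol, the calculation to -54.4 kcal/mol: a gap of 0.7 kcal/mol, inside the count's margin of 2.0 kcal/mol. The class's rule on this step: -40.0 kcal/mol less 14.1 kcal/mol gives -54.1 kcal/mol, 0.3 kcal/mol from the computed -54.4 kcal/mol, inside the class's margin of 0.5 kcal/mol; of the two the class's rule lands nearer.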